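Two bonds have to be made in `FC(F)[C:2]#[N+:4][S-:7].N#CC[N:8]=[CH2:3]>>N#CC[N:8]1[S:7][N:4]=[C:2](C(F)F)[CH2:3]1`: C2-C3 and S7-N8. Neither is drawn on the left, and no bond is drawn as lost outright. In the left-hand molecule, C2 carries the difluoromethyl group and is triply bonded to N4, which bears a formal positive charge, while S7, bonded to N4, bears a formal negative charge. In the right-hand molecule, C3 is a methylene end doubly bonded to N8, and N8 carries the cyanomethyl group. C3-N8 drops to a single bond, and C2-N4 is drawn triple on the left and double on the right. The new bonds tie C2 to C3 and S7 to N8, so a ring closes. The product holds a five-membered ring of C2, C3, N8, S7 and N4, with the cyanomethyl group still on N8 and the difluoromethyl group still on C2. The step drawn here, read from left to right, is a 1,3-dipolar cycloaddition of a nitrile sulfide to an imine. This way round is computed here as a rival to the other one; whether partners of these two kinds take it in an experiment is not said here.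

What the structures leave open comes as questions. How high is the saddle point of this step, and how far does that number differ from one level to another? What energy separates the two sides of the drawing? The saddle point and the minima on both sides were optimised at B3LYP-D3(BJ)/def2-SVP, and every other level named below is a single point on those geometries. Barriers are counted from the separated molecules; unless something else is named they are given in electronic energy, in the gas phase, at B3LYP-D3(BJ)/def2-SVP. The optimised saddle point carries a barrier of 3.5 kcal/mol in electronic energy above the separated molecules at B3LYP-D3(BJ)/def2-SVP in the gas phase. The first single point comes to a barrier of 12.2 kcal/mol in electronic energy above the separated molecules at B3LYP/def2-SVP//B3LYP-D3(BJ)/def2-SVP in the gas phase. The second brings a barrier of 5.7 kcal/mol in electronic energy above the separated molecules at PBE0-D3(BJ)/def2-TZVP//B3LYP-D3(BJ)/def2-SVP in the gas phase. The third yields a barrier of 9.8 kcal/mol in electronic energy above the separated molecules at ωB97X-D/6-311+G(d,p)//B3LYP-D3(BJ)/def2-SVP in the gas phase.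

The two ends of the step come next. What separates the relaxed reactants from the relaxed product? The optimised minima give a reaction energy of -37.9 kcal/mol in electronic energy between the separate, relaxed molecules of the two sides at B3LYP-D3(BJ)/def2-SVP in the gas phase. The first single point then yields a reaction energy of -29.6 kcal/mol in electronic energy between the separate, relaxed molecules of the two sides at B3LYP/def2-SVP//B3LYP-D3(BJ)/def2-SVP in the gas phase. The second comes to a reaction energy of -45.5 kcal/mol in electronic energy between the separate, relaxed molecules of the two sides at PBE0-D3(BJ)/def2-TZVP//B3LYP-D3(BJ)/def2-SVP in the gas phase. The third brings a reaction energy of -41.8 kcal/mol in electronic energy between the separate, relaxed molecules of the two sides at ωB97X-D/6-311+G(d,p)//B3LYP-D3(BJ)/def2-SVP in the gas phase.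

How large is the difference between each single point and the barrier at the level of the optimisation? The sequence stays as before, beginning again with the first single point. Set against B3LYP-D3(BJ)/def2-SVP, B3LYP/def2-SVP//B3LYP-D3(BJ)/def2-SVP raises the barrier, counted from the separated molecules, by 8.7 kcal/mol, both in electronic energy in the gas phase. Turning to the second single point, set against B3LYP-D3(BJ)/def2-SVP, PBE0-D3(BJ)/def2-TZVP//B3LYP-D3(BJ)/def2-SVP raises the barrier, counted from the separated molecules, by 2.2 kcal/mol, both in electronic energy in the gas phase. For the third, set against B3LYP-D3(BJ)/def2-SVP, ωB97X-D/6-311+G(d,p)//B3LYP-D3(BJ)/def2-SVP raises the barrier, counted from the separated molecules, by 6.3 kcal/mol, both in electronic energy in the gas phase.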